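The forecaster could see the two structures, the bonds that change, the level and the medium. What it lacked was every number of the calculation. The reaction as drawn is `C[N:3]=[C:7]=[N:4]c1cccc(F)c1.C[C:9](=[O:6])[OH:5]>>C/[N:3]=[C:7](/[NH:4]c1cccc(F)c1)[O:6][C:9](C)=[O:5]`.

As drawn, from left to right, this step is an addition of a carboxylic acid to a carbodiimide over a ring of six, giving the O-acylisourea.

Partner A is `C[N:3]=[C:7]=[N:4]c1cccc(F)c1`, which bears N3, N4 and C7, and partner B is `C[C:9](=[O:6])[OH:5]`, which bears O5, O6, C9 and H5.

What must change can be read off the drawing. N4-H5 and C7-O6 form, and O5-H5 breaks. C9-O5 rises to a double bond, while O6-C9 and N4-C7 each drop to a single bond. The carbon C7, joined to N3 and N4 in partner A, ends up carrying O6 as well.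

What should the atoms do on the way? The forecaster reasoned that O6 would act as the nucleophile and attack C7. It thought that C7 would be highly electrophilic because of its place between two nitrogens and its two orthogonal double bonds. The forecaster expected H5 to leave O5 and land on N4, which would quench the negative charge developing on that nitrogen. The forecaster pictured a cyclic arrangement of C7, N4, H5, O5, C9 and O6, with the acid serving as nucleophile and proton donor in one concerted motion.

How should the transition state look? The forecaster expected the carbon-oxygen bond to be well along but clearly longer than in the product. It reasoned that H5 would stand between the two heteroatoms, somewhat closer to oxygen than to nitrogen. The forecaster concluded that bond making and proton transfer would have come roughly equally far, so the transition state would be central.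

How high should the barrier be? The forecaster reasoned that the partners would pay for most of their pre-organisation in the complex. It thought that the meta-fluorine would make N4 a little less basic and C7 somewhat more electrophilic, and that the two effects would roughly cancel. The forecaster assumed that the simple acetyl group would add little cost. From these points the forecaster inferred one figure for the barrier above the complex.

Where does H5 stand in the calculation? The ends of its journey show O5-H5 measuring 1.00 Å at the reactant end of the path and N4-H5 measuring 1.02 Å at the product end of the path. The optimised structure between them has O5-H5 measuring 1.25 Å at the transition state and N4-H5 measuring 1.23 Å. The forecast of 1.35 Å for N4-H5 came out 0.12 Å too long.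

And the carbon-oxygen bond? The product has C7-O6 measuring 1.42 Å at the product end of the path. The optimised structure on the path has C7-O6 measuring 2.02 Å at the transition state. The forecast of 1.95 Å for C7-O6 came out 0.07 Å too short, which counts as a hit.

What do the bond orders say? Bond orders are Wiberg bond orders in the IAO basis and charges are IAO charges, at B3LYP-D3(BJ)/def2-SVP. The three bonds drawn as forming or breaking appear as N4-H5 with a bond order of 0.48 at the transition state, C7-O6 with a bond order of 0.28 and O5-H5 with a bond order of 0.38. N4-H5 has covered 52% of the way to its product bond order, and O5-H5 has covered 52% of the way to its product bond order. C7-O6 has covered 30% of the way to its product bond order. The making of this bond thus lags behind the proton transfer, whereas the forecaster had expected them to have come roughly equally far. On average the three forming and breaking bonds stand at 45% of their change in bond order, with a synchronicity of 0.84 at the transition state. The blind forecast that the transition state would be central holds: this is a central transition state.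

What happens to the bonds around the ring of atoms? The calculation has C9-O5 with a bond order of 1.41 at the transition state, N4-C7 with a bond order of 1.42 and O6-C9 with a bond order of 1.47.

Which motion carries the reaction over the saddle point? The path crosses it with a single imaginary frequency of 993i cm-1. O5-H5 makes up 53% of the stretching of the three forming and breaking bonds in the imaginary mode, and N4-H5 makes up 46% of the stretching of the three forming and breaking bonds in the imaginary mode. C7-O6 makes up 2% of the stretching of the three forming and breaking bonds in the imaginary mode. Along the path the bonds change in one stage, and along the path N4-H5 and O5-H5 change together.

Which way does charge travel between the partners? Partner A has given up 0.12 e of charge at the transition state, and partner B has taken up 0.12 e of charge at the transition state. The frontier orbitals offer a gap of 6.4 eV from the HOMO of partner A to the LUMO of partner B at B3LYP-D3(BJ)/def2-SVP, and beside it stands a gap of 6.6 eV from the HOMO of partner B to the LUMO of partner A at B3LYP-D3(BJ)/def2-SVP.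

What does it cost to bring the partners into this shape? Unless something else is named, an energy here is an electronic energy at ωB97M-V/def2-TZVP on geometries from B3LYP-D3(BJ)/def2-SVP in the gas phase, and a barrier is counted from the complex of the two partners. The electronic distortion energy of partner A at B3LYP-D3(BJ)/def2-SVP in the gas phase, 17.1 kcal/mol, is smaller than that of partner B, 29.2 kcal/mol. Against this distortion stands an electronic interaction energy of -45.1 kcal/mol between the two distorted partners at the transition state at B3LYP-D3(BJ)/def2-SVP in the gas phase.

Last comes the height of the path. The step as a whole comes to a reaction energy of -6.4 kcal/mol in electronic energy between the minima at the two ends of the path at ωB97M-V/def2-TZVP//B3LYP-D3(BJ)/def2-SVP in the gas phase. For the climb itself the calculation gives a barrier of 17.3 kcal/mol in electronic energy above the complex of the two partners at ωB97M-V/def2-TZVP//B3LYP-D3(BJ)/def2-SVP in the gas phase. The blind forecast of 14.0 kcal/mol for the barrier in electronic energy above the complex of the two partners at ωB97M-V/def2-TZVP//B3LYP-D3(BJ)/def2-SVP in the gas phase came out 3.3 kcal/mol too low.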